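`O=[c:9]1[o:3][c:7](-c2ccc(C(F)F)cc2)[n:8][s:4]1`

The ring is five-membered, with O3, C7, N8, S4 and C9 in turn around it. C9 sits between O3 and S4 and carries a carbonyl oxygen outside the ring. C7 sits between O3 and N8 and bears a phenyl ring, and that phenyl ring has a difluoromethyl group in the para position. The step as drawn is `O=[c:9]1[o:3][c:7](-c2ccc(C(F)F)cc2)[n:8][s:4]1>>O=[C:9]=[O:3].FC(F)c1ccc([C:7]#[N+:8][S-:4])cc1`.

The step drawn here, read from left to right, is a loss of carbon dioxide from a 1,3,4-oxathiazol-2-one to a nitrile sulfide.

Which bonds have to go? Two bonds break, C7-O3 and S4-C9. C9 leaves with O3 and its carbonyl oxygen as carbon dioxide. C7, N8 and S4 stay on the aryl ring as the nitrile sulfide, drawn with a positive charge on N8 and a negative charge on S4.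

What should that cost? The forecaster pictured C7-O3 and S4-C9 stretching in one transition state. It reasoned that the barrier should owe its height to that double stretch and to delocalisation lost from the ring early on the path. The new dipole would have no stabilisation yet at that point, in the forecaster's view. The aryl group on C7 should help somewhat by conjugating with the developing triple bond and the dipole. The forecaster judged the effect of the difluoromethyl group to be small.

And what should the two sides be worth? Carbon dioxide should count as very stable and the nitrile sulfide as rather unstable, with a weakly bound sulfur end. The forecaster reasoned that the two should nearly cancel in electronic energy, and it expected the fragmentation to run slightly downhill.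

How high is the barrier, then? What follows is electronic energy at ωB97M-V/def2-TZVP on geometries from B3LYP-D3(BJ)/def2-SVP in the gas phase wherever nothing else is named, with each barrier counted from the reactant at its lowest located minimum. The saddle point comes with a barrier of 42.2 kcal/mol in electronic energy above the reactant at its lowest located minimum at ωB97M-V/def2-TZVP//B3LYP-D3(BJ)/def2-SVP in the gas phase. The blind forecast of 31.0 kcal/mol for the barrier in electronic energy above the reactant at its lowest located minimum at ωB97M-V/def2-TZVP//B3LYP-D3(BJ)/def2-SVP in the gas phase was 11.2 kcal/mol too low.

What do other levels make of the same structures? Keeping the structures of the saddle point and of the minima on both sides as B3LYP-D3(BJ)/def2-SVP gave them, the barrier in electronic energy above the reactant at its lowest located minimum in the gas phase is 34.3 kcal/mol at B3LYP-D3(BJ)/def2-SVP, 34.8 kcal/mol at B3LYP-D3(BJ)/6-31G(d), 41.5 kcal/mol at PBE0-D3(BJ)/def2-TZVP, 41.6 kcal/mol at ωB97X-D/def2-TZVP and 42.2 kcal/mol at ωB97M-V/def2-TZVP.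

Each of these can be set beside the level that supplied the geometry. Within the same functional, set against B3LYP-D3(BJ)/def2-SVP, B3LYP-D3(BJ)/6-31G(d)//B3LYP-D3(BJ)/def2-SVP moves the barrier, counted from the reactant at its lowest located minimum, by 0.5 kcal/mol, which counts as about the same, both in electronic energy in the gas phase. With a second functional, set against B3LYP-D3(BJ)/def2-SVP, PBE0-D3(BJ)/def2-TZVP//B3LYP-D3(BJ)/def2-SVP raises the barrier, counted from the reactant at its lowest located minimum, by 7.2 kcal/mol, both in electronic energy in the gas phase. With a third, set against B3LYP-D3(BJ)/def2-SVP, ωB97X-D/def2-TZVP//B3LYP-D3(BJ)/def2-SVP raises the barrier, counted from the reactant at its lowest located minimum, by 7.3 kcal/mol, both in electronic energy in the gas phase.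

What does a surrounding medium do to the barrier? Going from the gas phase to a conductor-like polarizable continuum model of acetonitrile at B3LYP-D3(BJ)/def2-SVP, in electronic energy, lowers the barrier, counted from the reactant at its lowest located minimum, by 1.1 kcal/mol, and going from the gas phase to the SMD (solvation model based on density) continuum model of acetonitrile at B3LYP-D3(BJ)/def2-SVP, in electronic energy, lowers the barrier, counted from the reactant at its lowest located minimum, by 1.6 kcal/mol. For the second solvent, going from the gas phase to a conductor-like polarizable continuum model of toluene at B3LYP-D3(BJ)/def2-SVP, in electronic energy, moves the barrier, counted from the reactant at its lowest located minimum, by 0.5 kcal/mol, which counts as about the same, and going from the gas phase to the SMD (solvation model based on density) continuum model of toluene at B3LYP-D3(BJ)/def2-SVP, in electronic energy, moves the barrier, counted from the reactant at its lowest located minimum, by 0.9 kcal/mol, which counts as about the same.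

Where does the step lead? The path ends with a 17.8 kcal/mol reaction energy in electronic energy between the minima at the two ends of the path at ωB97M-V/def2-TZVP//B3LYP-D3(BJ)/def2-SVP in the gas phase. The geometry's own level gives an 8.6 kcal/mol reaction energy in electronic energy between the minima at the two ends of the path at B3LYP-D3(BJ)/def2-SVP in the gas phase. The step also carries a 22.2 kcal/mol reaction energy in electronic energy between the separate, relaxed molecules of the two sides at ωB97M-V/def2-TZVP//B3LYP-D3(BJ)/def2-SVP in the gas phase. The blind forecast of -3.0 kcal/mol for the reaction energy in electronic energy between the separate, relaxed molecules of the two sides at ωB97M-V/def2-TZVP//B3LYP-D3(BJ)/def2-SVP in the gas phase was 25.2 kcal/mol too low.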